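Start with the rings. A triazole ring sits at the centre. One of its nitrogens carries a methylene link to a benzene ring, which has a chlorine on either side of a ketone carbon, and that ketone joins a second benzene ring with a chlorine at its far end. The triazole's carbons hold an amide nitrogen leading to a cyclopropane ring and, beside it, a primary amide.

`NC(=[O:1])[c:8]1nnn(Cc2cc(Cl)c(C(=O)c3ccc(Cl)cc3)c(Cl)c2)[c:7]1[NH:2][C:3](=[O:5])[CH:6]1CC1`

You asked what happens when the cyclopropane amide turns over, and what that costs. A neural network potential named OrbMol v2 provided energies and structures. Look first at the amide in the drawing. The step is a turn about the carbon-nitrogen bond of an N-aryl amide. One end of C3-N2 holds O5 and C6, the cyclopropane carbon. The other end holds H2 and C7, which belongs to the triazole. C7 is bonded to C8, and C8 carries the primary amide with O1, on the same edge of the triazole as H2.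

The drawing leaves several things open. Does C3-N2 stretch during the turn? Does N2 stay in one plane with its neighbours, or fold? Does H2 keep its contact with O1? Does the triazole stay put while the amide turns? And how much energy does the passage take?

Take the exchange of sides first. C7 and H2 trade places: C7 is on the side of O5 in the form it leaves, H2 in the form it reaches. The torsion angle O5-C3-N2-C7 moves from about 5° in the form it leaves to -121° at the saddle and to about 160° in the form it reaches, and at the saddle point the dihedral angle O5-C3-N2-H2 comes to 116°; it is about 155° in the form it leaves and about 20° in the form it reaches. At the transition state C7 and H2 straddle the carbonyl plane and lean away from O5.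

Now read the bonds. C3-N2 runs from 1.38 Å in the form it leaves to 1.46 Å at the saddle point and to 1.40 Å in the form it reaches. C3-O5 is 1.22 Å in the form it leaves, 1.20 Å in the transition state and 1.21 Å in the form it reaches, and C3-C6 keeps the value 1.48 Å from start to end. The angle sum at N2 moves from 355° through about 335° in the transition structure to 350°.

Then look at the neighbours. H2···O1 goes from 2.1 Å through 2.2 Å in the transition state to 3.2 Å. The group joined through C7-N2 turns as well, and the departure from flat about C7-N2 passes from about 40° in the form it leaves to about 55° at the saddle and to about 70° in the form it reaches.

One convention comes before the energies. Barriers count from the starting form, as gas-phase electronic energy, if nothing else is said. The passage takes a climb of 13.5 kcal/mol in electronic energy to the saddle point, alongside a free energy barrier of 13.2 kcal/mol at 298 K and one atmosphere (low modes treated after Grimme). The path started from a single initial conformer. Counted from the start, the final form is 5.7 kcal/mol higher in electronic energy, and the free energy of the step at 298 K comes to 5.6 kcal/mol. The form reached then faces a return barrier of 7.8 kcal/mol in electronic energy. OrbMol v2 was fitted to ωB97M-V/def2-TZVPD. One last remark concerns the nitrogen. Just one of the two paths over the top was calculated.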